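In this case the forecaster had the two structures, the bonds that change, the level of theory and the medium in view, and it had no number of the calculation. The step as drawn is `Cl[C:1]1=[CH:7]CC[CH:9]=[CH:2]1.O=[N+]([O-])[C:3]#[C:6]C(F)(F)F>>O=[N+]([O-])[C:3]1=[C:6](C(F)(F)F)[C@@H:7]2CC[C@H:9]1[CH:2]=[C:1]2Cl`. The step drawn here, read from left to right, is a Diels-Alder reaction with an alkyne as the dienophile. Partner A is `Cl[C:1]1=[CH:7]CC[CH:9]=[CH:2]1`, which bears C1, C2, C7 and C9, and partner B is `O=[N+]([O-])[C:3]#[C:6]C(F)(F)F`, which bears C3 and C6.

In partner A a six-membered ring carries a chlorine on C1. C1 is double-bonded to C7, C2 is double-bonded to C9, a single bond joins C1 to C2, and two methylene groups close the ring between C7 and C9. In partner B a triple bond joins C3 and C6; C3 bears the nitro group and C6 bears the trifluoromethyl group. Two bonds form, C7-C6 and C9-C3. C7-C1 and C2-C9 drop to single bonds, C1-C2 rises to a double bond, and the triple bond C6-C3 becomes a double bond. The drawing leaves three things open: the height of the barrier, the lengths of the forming bonds at the transition state, and the place of that transition state along the path.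

The forecaster reasoned that the nitro group on C3 and the trifluoromethyl group on C6 should both withdraw electron density, and that the empty orbital of the alkyne should therefore lie low enough to interact well with the filled orbital of partner A. The forecaster judged that an alkyne should be a somewhat poorer dienophile than a comparably substituted alkene, and that a ring holding the diene cisoid should help the step. The forecaster judged these considerations together and guessed a value for the barrier. On the two forming bonds, the forecaster mistook C3 for the most electrophilic end of partner B, whereas the nitro group on C3 makes C6 the electrophilic end. It reasoned that the chlorine on C1 should enhance the nucleophilic character of C9 relative to C7, which is probably mistaken too, since a chlorine in that position usually favours the adjacent end of the diene, C7. The forecaster expected C9-C3 to be the shorter of the two bonds at the transition state and C7-C6 the longer, and it guessed a length for each. The forecaster assumed that the step should be exothermic. It expected the forming bonds to be still long and the pi systems largely intact at the transition state, and it concluded that this transition state should be early.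

For the energies, here the level is ωB97M-V/def2-TZVP//B3LYP-D3(BJ)/def2-SVP in the gas phase, energies are told in enthalpy and a barrier is measured from the separated molecules, save where something else is named. On the geometries optimised at B3LYP-D3(BJ)/def2-SVP, the saddle point's and those of the minima on both sides, the barrier in enthalpy above the separated molecules in the gas phase comes to 11.1 kcal/mol at B3LYP/6-31G(d), 7.5 kcal/mol at ωB97X-D/6-311+G(d,p) and 8.5 kcal/mol at ωB97M-V/def2-TZVP. The blind forecast of 18.0 kcal/mol for the barrier in enthalpy above the separated molecules at ωB97M-V/def2-TZVP//B3LYP-D3(BJ)/def2-SVP in the gas phase was 9.5 kcal/mol too high. Across the whole step the calculation gives a reaction energy of -71.0 kcal/mol at ωB97M-V/def2-TZVP//B3LYP-D3(BJ)/def2-SVP in the gas phase, in enthalpy, between the separate, relaxed molecules of the two sides.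

The geometry comes next. The path runs in one stage, and its saddle point has a single imaginary frequency of 267i cm-1. Take the bond at C7: the optimised structures have C7-C6 at 1.52 Å at the product end of the path and C7-C6 at 2.19 Å at the transition state. The forecast of 2.35 Å for C7-C6 was 0.16 Å too long. For the bond at C9 the same two points of the path give C9-C3 at 1.51 Å at the product end of the path and C9-C3 at 2.61 Å at the transition state. The forecast of 2.15 Å for C9-C3 was 0.46 Å too short. The motion across the saddle point divides between these two bonds: C7-C6 makes up 65% of the stretching of the two forming bonds in the imaginary mode, and C9-C3 makes up 35% of the stretching of the two forming bonds in the imaginary mode.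

The cost of reaching this geometry lies in the distortion of the partners: the electronic distortion energy of partner A at B3LYP-D3(BJ)/def2-SVP in the gas phase, 11.5 kcal/mol, and that of partner B, 11.4 kcal/mol, are about the same. Set beside these stands an electronic interaction energy of -23.1 kcal/mol between the two distorted partners at the transition state at B3LYP-D3(BJ)/def2-SVP in the gas phase.

For the bond orders, charges are IAO charges and bond orders are Wiberg bond orders in the IAO basis, at B3LYP-D3(BJ)/def2-SVP. Within partner A the transition state has a bond order of 1.24 for C1-C2 at the transition state, a bond order of 1.47 for C7-C1 and a bond order of 1.64 for C2-C9. The bond between the two carbons of partner B carries a bond order of 2.39 for C6-C3. Of the forming bonds, the bond order of C7-C6 at the transition state, 0.31, is larger than that of C9-C3, 0.13. C7-C6 has made 31% of its change in bond order at the transition state, and C9-C3 has made 13% of its change in bond order. Along the path C9-C3 lags behind C7-C6. On average the two forming bonds stand at 22% of their change in bond order at the transition state. As for the place of the saddle point on the path, the blind forecast that the transition state would be early holds: the transition state is early.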